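`CC(C)/[CH:4]=[S+:9]/[O-:5].FC(F)(F)[C:3]#[CH:7]>>CC(C)[C@H:4]1[S:9][O:5][C:3](C(F)(F)F)=[CH:7]1`

`O=[N+]([O-])c1ccc(/[CH:4]=[S+:9]/[O-:5])cc1.FC(F)(F)[C:3]#[CH:7]>>O=[N+]([O-])c1ccc([C@H:4]2[S:9][O:5][C:3](C(F)(F)F)=[CH:7]2)cc1`

The pair shown is made of two reactions of a single class: from left to right as drawn, a 1,3-dipolar cycloaddition of a sulfine (a thiocarbonyl oxide) to an alkyne each time.

Both the isopropyl member and the 4-nitrophenyl member have the same alkyne on the left-hand side, its C3 bearing a trifluoromethyl group and its C7 a hydrogen. Beside it stands a sulfine in which C4 is double-bonded to S9, with a formal positive charge on S9 and a formal negative charge on O5. The right-hand side of each reaction is one molecule, a five-membered ring of C4, S9, O5, C3 and C7, free of formal charges. The right-hand side has two bonds that the left-hand side lacks: C4-C7 and O5-C3. No bond is gone entirely as drawn: C4-S9 drops to a single bond, and C7-C3, a triple bond on the left-hand side, is a double bond on the right-hand side.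

The one group that is changed is the group on C4: the isopropyl member has an isopropyl group there, the 4-nitrophenyl member a 4-nitrophenyl group. On each side this group sits directly on C4, an atom whose bonds change, attached through the central carbon of the isopropyl group in the one member and through a carbon of the six-membered benzene ring in the other. The nitro group of the 4-nitrophenyl member stands at a remove from C4, on the ring carbon para to the point of attachment. On the left-hand side C4 is a doubly bonded carbon carrying the group and one hydrogen; on the right-hand side it is a ring carbon whose four neighbours are the group, a hydrogen, S9 and C7.

Neither kind of energy has structures of its own: structures and harmonic frequencies are those of B3LYP-D3(BJ)/def2-SVP; either member's reaction energy is a difference between the separate, relaxed molecules of the two sides: right-hand side less left-hand side; a difference of 1.0 kcal/mol or less is too close to call; above that, the lower reaction energy is the more negative or less positive one; only the kind of energy changes; level and medium stay B3LYP-D3(BJ)/def2-SVP and the gas phase; zero-point correction means adding, for each molecule, the energy that its harmonic vibrations keep at absolute zero.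

Taken in electronic energy, the reaction energy is -70.5 kcal/mol in the isopropyl member's case and -65.8 kcal/mol in the 4-nitrophenyl member's; the two differ by 4.7 kcal/mol, with the isopropyl member the lower.

The isopropyl member has a reaction energy of -66.1 kcal/mol in the zero-point-corrected energy, the 4-nitrophenyl member one of -61.6 kcal/mol; the isopropyl member's reaction energy is the lower of the two, by 4.5 kcal/mol.

The difference, the 4-nitrophenyl member's reaction energy less the isopropyl member's, is itself a reaction energy: that of a formal exchange, the 4-nitrophenyl member's reaction run forwards and the isopropyl member's run backwards.

Between electronic energy and the zero-point-corrected energy the shifts in reaction energy are +4.4 kcal/mol for the isopropyl member, +4.2 kcal/mol for the 4-nitrophenyl member; the difference between the two changes by 0.2 kcal/mol, from +4.7 kcal/mol to +4.5 kcal/mol.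

For 566 pairs from 461 reactions of the class, this change of the kind of energy shifts a reaction energy by 4.3 kcal/mol and the difference within a pair by 0.2 kcal/mol, median sizes; in eight pairs out of ten the difference changes by at most 0.3 kcal/mol; 435 pairs can be ranked in electronic energy, and in the zero-point-corrected energy the ranking is unchanged in 422, reversed in none and lost, as too close, in 13; this pair was itself counted.

In the case of one more pair from this class, carry the difference in electronic energy over unchanged; eight times out of ten the difference in the zero-point-corrected energy lies within 0.3 kcal/mol of that; the lower member stays the lower in 422 of 435 pairs that can be ranked; the 0.2 kcal/mol of a difference compares with 4.3 kcal/mol for a reaction energy on its own: at least double; the 0.3 kcal/mol reflects how the differences scatter, not how accurate the harmonic treatment is.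

For this pair the rule is off by 0.2 kcal/mol, a miss within the 0.3 kcal/mol that covers eight pairs in ten; and the isopropyl member keeps the lower reaction energy from electronic energy to the zero-point-corrected energy.

How often such an estimate holds was counted on some computed cases of the class; for further cases it may hold less often.

Oxidised sulfur needs a larger basis than def2-SVP. The electronic reaction energies are better taken from ωB97M-V/def2-TZVP, which on the same geometries gives -57.6 kcal/mol for the isopropyl member and -56.5 kcal/mol for the 4-nitrophenyl member. With zero-point energy, by the same corrections as above, they become -53.2 kcal/mol for the isopropyl member and -52.3 kcal/mol for the 4-nitrophenyl member, so there the two reaction energies are too close to rank.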